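`n1c(nc(nc1OC)C)/N=C(\C)c1c(ccc([c:4]1)OC[CH:8]=[CH2:6])O`

Two bonds occupy us on the board, C8-C4 and C6-C8, in this step: `n1c(nc(nc1OC)C)/N=C(\C)c1c(ccc([c:4]1)OC[CH:8]=[CH2:6])O>>[CH2:6][C@@H:8]1COc2ccc(O)c([c:4]12)/C(C)=N/c1nc(nc(C)n1)OC`. C8-C4 forms, and no bond breaks as drawn. C6-C8 becomes single.

Let us read the reactant slowly. C4 is the radical carbon of the aryl ring, and it carries no substituent of its own. One ring neighbour of C4 bears the oxygen of the allyl ether. The other ring neighbour bears the imine carbon, which carries a methyl group and the nitrogen leading to the triazine ring. C8 is the inner carbon of the allyl double bond, and C6 is its terminal methylene carbon. In the product, C8 sits in the new ring, bonded to C4, and C6 is a methylene carbon outside that ring, bearing the unpaired electron. As drawn, the step is a closure of a five-membered ring by an aryl radical at an allyl group.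

What do we want to know? How close are C8 and C4 at the saddle point, and how much has C6-C8 stretched compared with the reactant? The reactant has C6-C8 at 1.32 Å in the path's first minimum. The transition state shows C8-C4 measuring 2.24 Å at the transition state, beside C6-C8 at 1.35 Å in the transition structure. The product has a C8-C4 length of 1.52 Å at the product end, with C6-C8 measuring 1.48 Å in the path's last minimum.

How high does the barrier lie, and where does the step finish? Before we answer, we fix the setting: gas-phase free energy (298 K, 1 atm, Grimme's treatment of low modes), with barriers measured from the minimum on the reactant side. OrbMol v2 (a neural network potential) produced both energies and geometries. The computation shows a barrier of 4.8 kcal/mol. Over the whole step we have a reaction energy of -24.7 kcal/mol between the path's two minima. A single starting conformer stands behind the barrier. The potential approximates ωB97M-V in def2-TZVPD.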